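What does swapping the ester for a furan ring do to this reaction between an aryl azide and a terminal alkyne?

The one change sits on the alkyne partner: an ethoxycarbonyl group in one member, a 3-furyl group in the other. The azide `[N-]=[N+]=Nc1ccc(F)cc1` stays the same in both. Let us read the two reactions as drawn. The ethoxycarbonyl member is `Fc1ccc([N:8]=[N+:6]=[N-:9])cc1.CCOC(=O)C[C:5]#[CH:1]>>CCOC(=O)C[c:5]1[n:8](-c2ccc(F)cc2)[n:6][n:9][cH:1]1`, and the 3-furyl member is `Fc1ccc([N:8]=[N+:6]=[N-:9])cc1.c1cc(C[C:5]#[CH:1])co1>>Fc1ccc(-[n:8]2[n:6][n:9][cH:1][c:5]2Cc2ccoc2)cc1`. In each, two bonds form, N8-C5 and N9-C1, and a ring closes. N8 is the nitrogen bonded to the fluorinated ring, N9 is the end nitrogen of the chain of three, and N6 stands between them.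

Now find the changed group. C5 carries a methylene carbon, and the group is bonded to that methylene carbon, with the methylene carbon between it and C5. C1 carries a hydrogen. The group therefore stands on no atom that gains a bond. That leaves two questions open. How high is the barrier in each member? How far has each new bond come at the transition state?

Energies are given in electronic energy at ωB97M-V/def2-TZVP//B3LYP-D3(BJ)/def2-SVP in the gas phase and a barrier is counted from the separated molecules, unless something else is named. In the calculation, from the ethoxycarbonyl member to the 3-furyl member the barrier in electronic energy above the separated molecules at ωB97M-V/def2-TZVP//B3LYP-D3(BJ)/def2-SVP in the gas phase goes up by 1.3 kcal/mol, from 16.9 kcal/mol to 18.2 kcal/mol.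

Now for the transition states, where bond orders are Wiberg bond orders in the IAO basis, at B3LYP-D3(BJ)/def2-SVP. The bond to ask about is N8-C5, at the carbon that carries the methylene group, and then N9-C1, at the carbon that carries the hydrogen. How far has each come, and how evenly do the two change? The two members are about the same in the mean share of their change in bond order that the two forming bonds have made, the share of its change in bond order that N8-C5 has made, the share of its change in bond order that N9-C1 has made and the synchronicity, all at the transition state. Within the 3-furyl member, N9-C1 and N8-C5 are about equally far along at the transition state of the 3-furyl member. As for the place on the path, the transition state is early in both members.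

Each product is drawn with a new five-membered ring of three nitrogens and two carbons. Where does each step end? Computed for the finished products, the reaction energy in electronic energy between the separate, relaxed molecules of the two sides at ωB97M-V/def2-TZVP//B3LYP-D3(BJ)/def2-SVP in the gas phase for the 3-furyl member, -72.9 kcal/mol, is higher than that for the ethoxycarbonyl member, -74.0 kcal/mol.

The method behind the optimised structures has its own barriers, and there the barrier in electronic energy above the separated molecules at B3LYP-D3(BJ)/def2-SVP in the gas phase for the ethoxycarbonyl member, 10.4 kcal/mol, is lower than that for the 3-furyl member, 11.8 kcal/mol.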